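What can be read off the drawing before any energy is asked for? The reactant `C[N:5]1[C:8](=O)[CH:7](C)[C:3]1=O` is a ring of four atoms. N5 carries a methyl group and is bonded to two carbonyl carbons, C8 and C3. C7 carries a hydrogen and a methyl group and is bonded to the same two carbonyl carbons. The products are `C[CH:7]=[C:8]=O` and `C[N:5]=[C:3]=O`. C7-C3 breaks and N5-C8 breaks. C7-C8 rises to a double bond, and N5-C3 rises to a double bond. Each carbonyl oxygen stays on its carbon, and the hydrogen on C7 stays where it is.

What would somebody say who had only these structures? The forecaster reasoned that the two breaking bonds differ in kind. It thought that N5-C8 should be stiff, since the nitrogen lone pair would be shared with the carbonyl group at C8. The forecaster judged C7-C3 to be the weaker bond, and it expected electron density to settle on the side of C7 and C8 as that bond stretches. C3 would then be fed by the lone pair on N5, in the forecaster's view. From this it expected C7-C3 to change before N5-C8, and it expected a path in two stages. The forecaster argued that two sigma bonds would be traded for pi bonds at a cost in energy, so the transition state should be late. The forecaster thought such a ring opening should be slow on heating, and it guessed a barrier to suit.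

Each of these claims needs a number, and the numbers need their conventions. On energies: unless something else is named, an energy here is an electronic energy at B3LYP-D3(BJ)/def2-SVP in the gas phase, and a barrier is counted from the minimum at the reactant end of the path. On bonds: the bond orders are of Wiberg's kind, in the IAO basis.

Where do the two breaking bonds stand in the middle of the stretch? The calculation finds that 50% into the stretch of the path in which the bonds change, the electronic energy at B3LYP-D3(BJ)/def2-SVP in the gas phase stands at 47.5 kcal/mol above the minimum at the reactant end of the path; C7-C3 is 2.29 Å long (bond order 0.40), N5-C8 is 1.52 Å long (0.82).

Where along the stretch is the top? Here the transition state comes at 66% of the stretch of the path in which the bonds change. On that matter, the blind forecast that the transition state would be late holds: judged by how far the bond changes have come, the transition state is late.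

How do the two bonds compare at the top? By the computed bond orders, at the transition state, N5-C8 is less advanced than C7-C3. C7-C3 is half changed at 46% of the stretch of the path in which the bonds change, and N5-C8 is half changed at 68% of that stretch. As to the sequence, the blind forecast that C7-C3 would change before N5-C8 along the path has the numbers leaning its way: they put C7-C3 ahead, though not by enough on every measure for a firm call. The forecast that the path would run in two stages does not hold: the path runs in one stage.

What remains of the ring at the product end of the stretch? There, 99% into the stretch of the path in which the bonds change, the electronic energy at B3LYP-D3(BJ)/def2-SVP in the gas phase stands at 39.2 kcal/mol above the minimum at the reactant end of the path; C7-C3 is 2.91 Å long (bond order 0.01), N5-C8 is 2.25 Å long (0.11).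

How high is the top? The path has a 52.4 kcal/mol barrier in electronic energy above the minimum at the reactant end of the path at B3LYP-D3(BJ)/def2-SVP in the gas phase. A single-point energy on the same geometries yields a 55.9 kcal/mol barrier in electronic energy above the minimum at the reactant end of the path at ωB97M-V/def2-TZVP//B3LYP-D3(BJ)/def2-SVP in the gas phase. For the height, the blind forecast of 38.0 kcal/mol for the barrier in electronic energy above the minimum at the reactant end of the path at B3LYP-D3(BJ)/def2-SVP in the gas phase was 14.4 kcal/mol too low.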